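Look first at what sits on the reacting atoms. In `CC(=O)[N-:3][N+:7](C)=[CH2:4]`, N3 carries an acetyl group and a formal negative charge. Its neighbour N7 carries a methyl group and a formal positive charge, and N7 is double-bonded to C4, a methylene end. In `C[C:6](C=O)=[CH2:9]`, C6 carries a methyl group and a formyl group, and C6 is double-bonded to C9, the other methylene end. Neither C4 nor C9 bears any substituent beyond its two hydrogens.

The step as drawn is `CC(=O)[N-:3][N+:7](C)=[CH2:4].C[C:6](C=O)=[CH2:9]>>CC(=O)[N:3]1[N:7](C)[CH2:4][CH2:9][C@@:6]1(C)C=O`.

The step drawn here, read from left to right, is a 1,3-dipolar cycloaddition of an azomethine imine to an alkene.

Reading across the arrow, C4-C9 forms and N3-C6 forms. C4-N7 drops to a single bond, and C9-C6 drops to a single bond. N3 and N7 stay bonded to each other, and both end up in one ring with C4, C9 and C6. The product holds a five-membered ring. C6 now bears four groups: N3, C9, the methyl group and the formyl group. The acetyl group stays on N3, and the methyl group stays on N7. The transition state followed here is the exo form, with the formyl group s-trans to the C9-C6 double bond.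

Now to the path. The setting, unless another is named: electronic energy, B3LYP-D3(BJ)/def2-SVP, the gas phase, with a barrier measured from the complex of the two partners. Charges are IAO charges and bond orders are Wiberg bond orders in the IAO basis. The atoms to watch on the way are C4 with C9 and N3 with C6. 24% of the way along the stretch of the path in which the bonds change, the electronic energy at B3LYP-D3(BJ)/def2-SVP in the gas phase lies 7.1 kcal/mol above the complex of the two partners; C4-C9 measures 2.26 Å (bond order 0.27), N3-C6 measures 2.56 Å (0.13).

Where does the transition state lie? The transition state is reached at 34% of the stretch of the path in which the bonds change. Early or late is judged here by the bond orders: on average the two forming bonds have come 32% of their way at the transition state (early under 40%, late over 60%), which makes it early; the place on the way, in per cent of the stretch, is a second measure.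

How high does it stand? The calculation finds a barrier that comes to 8.1 kcal/mol in electronic energy above the complex of the two partners at B3LYP-D3(BJ)/def2-SVP in the gas phase. Beside it stands a barrier that comes to 12.3 kcal/mol in electronic energy above the complex of the two partners at ωB97M-V/def2-TZVP//B3LYP-D3(BJ)/def2-SVP in the gas phase.

Which of the two new bonds has come further at the transition state? C4-C9 is further along than N3-C6 at the transition state.

And do C4-C9 and N3-C6 change together or one after the other? Along the path C4-C9 changes before N3-C6. C4-C9 reaches half of its change at 37% of the stretch of the path in which the bonds change, and N3-C6 reaches half of its change at 68% of that stretch. The path has a single stage.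

Now look at N3-C6, the bond between the nitrogen that bears the acetyl group and the carbon that bears the formyl group. 98% of the way along the stretch of the path in which the bonds change, the electronic energy at B3LYP-D3(BJ)/def2-SVP in the gas phase lies 20.2 kcal/mol below the complex of the two partners; C4-C9 measures 1.55 Å (bond order 0.97), N3-C6 measures 1.64 Å (0.85). From the point at 98% of that stretch the energy has 11.2 kcal/mol yet to fall to the minimum at the product end of the path. The step as a whole carries a -31.4 kcal/mol reaction energy in electronic energy between the minima at the two ends of the path at B3LYP-D3(BJ)/def2-SVP in the gas phase.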